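What sits on or next to the reacting atoms in `C[C:9](/[CH:4]=[C:6](/C=O)[CH:8]=[CH2:7])=[C:2]=O>>C[C:9]1=[CH:4][C:6](C=O)=[CH:8][CH2:7][C:2]1=O`? The ends of the new bond are C2 and C7. C2 is the ketene carbon: it carries an oxygen by a double bond and stands in a double bond to C9 as well. C7 is a methylene end, the outer carbon of a vinyl group, and it bears two hydrogens and no substituent. The neighbour of C7 is C8, which bears one hydrogen and is joined to C6. The neighbour of C2 is C9, which carries a methyl group and is joined to C4, a carbon with one hydrogen. C6 carries a formyl group. The chain C2, C9, C4, C6, C8, C7 thus has two substituents, the methyl group on C9 and the formyl group on C6.

The step drawn here, read from left to right, is a six-electron ring closure of a dienylketene to a cyclohexa-2,4-dienone.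

Which bond is new? It is C2-C7, and no bond breaks. The product `CC1=CC(C=O)=CCC1=O` has a six-membered carbon ring.

What becomes of the double bonds of the chain? The reactant `[CH2:7]=[CH:8]/[C:6](C=O)=[CH:4]\[C:9](C)=[C:2]=O` has three of them. C2-C9 drops to a single bond, C4-C6 drops to a single bond, and C8-C7 drops to a single bond. C9-C4 rises to a double bond, and C6-C8 rises to a double bond. The ring as drawn therefore holds two carbon-carbon double bonds.

Does a hydrogen move? As drawn, none does. C7 has two hydrogens on both sides of the arrow, and C4 and C8 have one each.

Where do the groups stand in the product? C2 keeps its oxygen and is now the ketone carbon of the ring, with C9 and C7 as its two ring neighbours. The methyl group stays on C9, right beside that ketone carbon. The formyl group stays on C6, and its carbon-oxygen double bond is drawn alike on both sides. C7 is now a ring methylene between C2 and C8.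

Counted from the minimum at the reactant end of the path, the energies are electronic, at B3LYP-D3(BJ)/def2-SVP in the gas phase; how far a bond has come is measured by the share made of its change in Wiberg bond order from end to end of the path. The barrier comes to 5.2 kcal/mol, the reaction energy to -33.1 kcal/mol. The saddle point in numbers: C2-C7 2.29 Å (bond order 0.24).

23%: so far the forming bond has come at the saddle point; over 176 steps of the class, computed alike, the median is 26%, and the middle eight tenths run from 24% to 29%: this step lies at the lower edge of that span, within a point of its end. Of these steps the half with a reaction energy of -29.4 kcal/mol or under has its saddle points at a median of 25%, the other half at 28%: in this class the bonds have come less far at the saddle points of the more downhill steps; this step is of the more downhill half. Three classes computed alike, in the order of their median reaction energies, each with that median and with the median of how far the bonds have come at its saddle points: 92 steps of the kind a hydroboration of an alkyne by a free monomeric borane, boron and hydrogen adding to one side over four centres: -48.9 kcal/mol, 28%; this step's own class, 176 steps: -29.4 kcal/mol, 26%; 78 steps of the kind a [2,3]-sigmatropic rearrangement of a propargylic sulfenate to an allenyl sulfoxide: +4.1 kcal/mol, 50%. A next step of this step's class has 3 points to allow for around the class's median: eight of ten or more of its steps keep within that; less far the more downhill that next step is. At the more reliable ωB97M-V/def2-TZVP the median reaction energy for the [2,3]-sigmatropic rearrangement of a propargylic sulfenate to an allenyl sulfoxide would be about -4 kcal/mol in place of +4.1 kcal/mol, so over half of the steps counted for it are downhill, not uphill.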